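To the forecaster, the pair `[NH2:4][C:1](=[O:9])[C@H:6]1CO1` and `[NH2:4][C-:1]=[O+:9][C@H:6]1CO1` first suggested a shift of one carbon between two neighbouring atoms. As drawn, the reactant carries an amide group on C6, a carbon of a three-membered ring that also holds an oxygen. In the product the same carbon hangs on O9, and C1 is left with N4 and O9 as its only drawn partners. With labels the step is `C1O[C@H:6]1[C:1](=[O:9])[NH2:4]>>C1O[C@H:6]1[O+:9]=[C-:1][NH2:4]`. The bond O9-C6 forms and the bond C1-C6 breaks.

The forecaster reasoned that C1 would end as a carbene-like centre supported by its two heteroatom neighbours. It reasoned that such a product should lie high above the amide. From this the forecaster inferred that the transition state should look like the product, and that C1-C6 would be largely gone there while O9-C6 would be largely made. The forecaster pictured C6 bridging C1 and O9 in a tight arrangement of three atoms. It thought that the barrier should exceed the energy of the carbene itself, since the return shift was expected to cost something too. The forecaster argued that C6 would be a reasonable migrating group, and that its ring oxygen might lend it some electron density during the shift. On both changing bonds the forecaster expected stretched distances at the saddle point.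

The optimised path can be taken up at its overall form, where the path runs in one stage. The saddle point is characterised by a single imaginary frequency of 764i cm-1. Within that mode, O9-C6 makes up 62% of the stretching of the two forming and breaking bonds in the imaginary mode, and C1-C6 makes up 38% of the stretching of the two forming and breaking bonds in the imaginary mode. Three of the labelled atoms, C1, O9 and C6, form the ring at the saddle point, and N4 lies outside it.

The geometry comes next, bond by bond. For the new bond the calculation finds an O9-C6 distance of 1.72 Å at the transition state, to be set beside an O9-C6 distance of 1.40 Å at the product end of the path. The blind forecast of 1.95 Å for O9-C6 at the transition state was 0.23 Å too long. The other bond starts from a C1-C6 distance of 1.51 Å at the reactant end of the path, and the optimised saddle point has a C1-C6 distance of 1.80 Å at the transition state. As to this second distance, the forecast of 2.05 Å for C1-C6 was 0.25 Å too long.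

How far the electronic reorganisation has come is a separate question from the distances, and a convention is needed for it: charges are IAO charges and bond orders are Wiberg bond orders in the IAO basis, at B3LYP-D3(BJ)/def2-SVP. The migrating carbon is tied to its two partners by an O9-C6 bond order of 0.46 at the transition state and a C1-C6 bond order of 0.52. The two bonds that only change their order show a C1-O9 bond order of 1.39 and an N4-C1 bond order of 1.41. Expressed as progress, O9-C6 has covered 45% of the way to its product bond order, while C1-C6 has covered 46% of the way to its product bond order. For the pair, on average the two forming and breaking bonds stand at 45% of their change in bond order. On the position of the saddle point along the path, the blind forecast that the transition state would be late does not hold: the transition state is central.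

The charges may be read atom by atom, each against its own starting value. The former carbonyl carbon goes from 0.42 e on C1 at the reactant end of the path to 0.13 e on C1 at the transition state. The migrating carbon goes from 0.02 e on C6 at the reactant end of the path to 0.23 e on C6 at the transition state. The oxygen that receives it carries -0.48 e on O9 at the reactant end of the path and -0.42 e on O9 at the transition state.

There remain the energies, and their convention is stated once: what follows is electronic energy at ωB97M-V/def2-TZVP on geometries from B3LYP-D3(BJ)/def2-SVP in the gas phase wherever nothing else is named, with each barrier counted from the minimum at the reactant end of the path. Between the two ends, the computed profile has a reaction energy of 47.0 kcal/mol in electronic energy between the minima at the two ends of the path at ωB97M-V/def2-TZVP//B3LYP-D3(BJ)/def2-SVP in the gas phase. Two further functionals were applied to the same geometries. One yields a barrier in electronic energy above the minimum at the reactant end of the path at B3LYP-D3(BJ)/def2-SVP in the gas phase that comes to 99.6 kcal/mol. Another yields a barrier in electronic energy above the minimum at the reactant end of the path at M06-2X/def2-TZVP//B3LYP-D3(BJ)/def2-SVP in the gas phase that comes to 99.6 kcal/mol. The reference value of this discussion is a barrier in electronic energy above the minimum at the reactant end of the path at ωB97M-V/def2-TZVP//B3LYP-D3(BJ)/def2-SVP in the gas phase that comes to 98.0 kcal/mol. The blind forecast of 62.0 kcal/mol for the barrier in electronic energy above the minimum at the reactant end of the path at ωB97M-V/def2-TZVP//B3LYP-D3(BJ)/def2-SVP in the gas phase was 36.0 kcal/mol too low.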